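How high is the barrier of this step, and how far does that number differ from level to level: `c1ccc([N+:8](=[CH2:4])[O-:9])cc1.c1coc([C:3]#[CH:2])c1>>c1ccc([N:8]2[CH2:4][C:3](c3ccco3)=[CH:2][O:9]2)cc1`?

At the saddle point the reacting atoms form a ring of five atoms: C4, N8, O9, C2 and C3. Let us read that ring off the structures. On the left, N8 carries the phenyl group, a double bond to the methylene carbon C4 and the oxygen O9, with a positive formal charge on N8 and a negative one on O9. The other molecule is a furan ring bearing a carbon-carbon triple bond at C3, and C2 is the end of that triple bond, with its one hydrogen. On the right, N8, C4, C3, C2 and O9 stand in a five-membered ring, the formal charges are gone, and C3 still bears the furan ring.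

Two bonds form: C4-C3 and O9-C2. C4-N8 drops to a single bond. C3-C2, drawn triple on the left, is drawn double on the right. As drawn, from left to right, this step is a 1,3-dipolar cycloaddition of a nitrone to an alkyne.

The saddle point and the minima on both sides were optimised at B3LYP-D3(BJ)/def2-SVP in the gas phase, and every other level here is a single point on those structures. How high does the saddle point stand above the separated molecules at that level? How much energy lies between the two sides of the reaction? And what do the other two levels give for each?

To fix the terms, unless something else is named, barriers are counted from the separated molecules and given in electronic energy, in the gas phase, at B3LYP-D3(BJ)/def2-SVP. For the saddle point, the calculation gives a barrier that comes to 2.9 kcal/mol in electronic energy above the separated molecules at B3LYP-D3(BJ)/def2-SVP in the gas phase. The whole step carries a reaction energy that comes to -57.3 kcal/mol in electronic energy between the separate, relaxed molecules of the two sides at B3LYP-D3(BJ)/def2-SVP in the gas phase.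

Now keep the structures and take a single point on them. For the saddle point, this single point yields a barrier that comes to 7.6 kcal/mol in electronic energy above the separated molecules at M06-2X/6-311+G(d,p)//B3LYP-D3(BJ)/def2-SVP in the gas phase. For the whole step it yields a reaction energy that comes to -54.9 kcal/mol in electronic energy between the separate, relaxed molecules of the two sides at M06-2X/6-311+G(d,p)//B3LYP-D3(BJ)/def2-SVP in the gas phase. From B3LYP-D3(BJ)/def2-SVP to M06-2X/6-311+G(d,p)//B3LYP-D3(BJ)/def2-SVP the barrier, counted from the separated molecules, rises by 4.7 kcal/mol; both barriers are in electronic energy in the gas phase.

One more single point on the same structures remains. Its result for the saddle point is a barrier that comes to 10.3 kcal/mol in electronic energy above the separated molecules at ωB97X-D/def2-TZVP//B3LYP-D3(BJ)/def2-SVP in the gas phase. Across the whole step it returns a reaction energy that comes to -54.7 kcal/mol in electronic energy between the separate, relaxed molecules of the two sides at ωB97X-D/def2-TZVP//B3LYP-D3(BJ)/def2-SVP in the gas phase. From B3LYP-D3(BJ)/def2-SVP to ωB97X-D/def2-TZVP//B3LYP-D3(BJ)/def2-SVP the barrier, counted from the separated molecules, rises by 7.4 kcal/mol; both barriers are in electronic energy in the gas phase.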